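A: In `C[C@H:2]1[CH:9]=[C:7](c2cccc(Cl)c2)[CH2:3][N:5]=[N:6]1`, C2 carries a methyl group and a hydrogen, and C3 is a plain methylene. N6 sits on C2 and N5 on C3, with a double bond between the two nitrogens. Across the ring, C9 and C7 share a double bond, and C7 bears the chlorophenyl group.

B: And the step as drawn?

A: `C[C@H:2]1[CH:9]=[C:7](c2cccc(Cl)c2)[CH2:3][N:5]=[N:6]1>>C/[CH:2]=[CH:9]/[C:7](c1cccc(Cl)c1)=[CH2:3].[N:5]#[N:6]`

B: Which bonds change?

A: C2-N6 and C3-N5 break. C2-C9 and C7-C3 rise to double bonds, C9-C7 drops to a single bond, and N5-N6 becomes the triple bond of dinitrogen.

The step drawn here, read from left to right, is a retro-Diels-Alder loss of dinitrogen from a 3,6-dihydropyridazine to a diene.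

B: What would one expect from the structures alone?

A: The forecaster reasoned that the stability of the departing nitrogen fragment should bring the transition state early. It expected help for the barrier from the aryl group on C7 and from the methyl on C2. The forecaster argued that dinitrogen formation and a conjugated diene should carry the reaction energy. It expected the aryl group and the alkyl group on C2 to stabilise that diene further.

B: How high is the barrier, then?

A: Barriers are counted from the reactant at its lowest located minimum; unless something else is named they are given in electronic energy, in the gas phase, at ωB97M-V/def2-TZVP//B3LYP-D3(BJ)/def2-SVP. The calculation finds a 12.3 kcal/mol barrier in electronic energy above the reactant at its lowest located minimum at ωB97M-V/def2-TZVP//B3LYP-D3(BJ)/def2-SVP in the gas phase. The blind forecast of 22.0 kcal/mol for the barrier in electronic energy above the reactant at its lowest located minimum at ωB97M-V/def2-TZVP//B3LYP-D3(BJ)/def2-SVP in the gas phase was 9.7 kcal/mol too high.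

B: What about zero-point energy?

A: Going from electronic energy to electronic energy with zero-point energy at B3LYP-D3(BJ)/def2-SVP in the gas phase lowers the barrier, counted from the reactant at its lowest located minimum, by 1.8 kcal/mol. The count then stands at a 10.5 kcal/mol barrier in electronic energy with zero-point energy above the reactant at its lowest located minimum at ωB97M-V/def2-TZVP//B3LYP-D3(BJ)/def2-SVP in the gas phase.

B: And enthalpy?

A: Going from electronic energy to enthalpy at B3LYP-D3(BJ)/def2-SVP in the gas phase lowers the barrier, counted from the reactant at its lowest located minimum, by 1.5 kcal/mol. The saddle point now has a 10.8 kcal/mol barrier in enthalpy above the reactant at its lowest located minimum at ωB97M-V/def2-TZVP//B3LYP-D3(BJ)/def2-SVP in the gas phase.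

B: Free energy?

A: Going from electronic energy to free energy (harmonic, 1 atm) at B3LYP-D3(BJ)/def2-SVP in the gas phase lowers the barrier, counted from the reactant at its lowest located minimum, by 2.0 kcal/mol. That kind of energy yields a 10.3 kcal/mol barrier in free energy (harmonic, 1 atm) above the reactant at its lowest located minimum at ωB97M-V/def2-TZVP//B3LYP-D3(BJ)/def2-SVP in the gas phase.

B: What does the treatment of low modes after Grimme do?

A: It places each vibration's entropy between that of a harmonic oscillator and that of a free rotor, the softer the vibration the closer to the rotor, while zero-point energy and enthalpy stay harmonic. With it the calculation has a 10.3 kcal/mol barrier in free energy (low modes after Grimme, 1 atm) above the reactant at its lowest located minimum at ωB97M-V/def2-TZVP//B3LYP-D3(BJ)/def2-SVP in the gas phase.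

B: And the standard state?

A: Moving to the other standard state yields a 10.3 kcal/mol barrier in free energy (harmonic, 1 M) above the reactant at its lowest located minimum at ωB97M-V/def2-TZVP//B3LYP-D3(BJ)/def2-SVP in the gas phase. The same move with the Grimme treatment yields a 10.3 kcal/mol barrier in free energy (low modes after Grimme, 1 M) above the reactant at its lowest located minimum at ωB97M-V/def2-TZVP//B3LYP-D3(BJ)/def2-SVP in the gas phase.

B: Is there another starting point for the count?

A: The minimum at the reactant end of the path is a zero of its own, and the saddle point stands at a 12.3 kcal/mol barrier in electronic energy above the minimum at the reactant end of the path at ωB97M-V/def2-TZVP//B3LYP-D3(BJ)/def2-SVP in the gas phase.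

B: Where does the step lead?

A: The path ends with a -35.5 kcal/mol reaction energy in electronic energy between the minima at the two ends of the path at ωB97M-V/def2-TZVP//B3LYP-D3(BJ)/def2-SVP in the gas phase. The optimisation level gives a -31.2 kcal/mol reaction energy in electronic energy between the minima at the two ends of the path at B3LYP-D3(BJ)/def2-SVP in the gas phase. The separated species give a -35.4 kcal/mol reaction energy in electronic energy between the separate, relaxed molecules of the two sides at ωB97M-V/def2-TZVP//B3LYP-D3(BJ)/def2-SVP in the gas phase. The blind forecast of -45.0 kcal/mol for the reaction energy in electronic energy between the separate, relaxed molecules of the two sides at ωB97M-V/def2-TZVP//B3LYP-D3(BJ)/def2-SVP in the gas phase was 9.6 kcal/mol too low.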